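Take the step as drawn: `CC(C)(C)[N@@H+:7]([O-:8])[C:1](N)=O>>CC(C)(C)[NH:7][O:8][C:1](N)=O`. On the left, N7 carries a tert-butyl group, one hydrogen, O8 and C1. N7 bears a formal positive charge and O8 a formal negative one, while C1 carries an amino group and a doubly bonded oxygen. On the right, N7 keeps the tert-butyl group and its hydrogen, the formal charges are gone, and O8 stands between N7 and C1. C1-O8 forms and N7-C1 breaks in the same step.

A barrier for this shift is a barrier at some level, so what has to be known is where the structures came from. The saddle point and the minima on both sides were optimised at B3LYP-D3(BJ)/def2-SVP in the gas phase. Every other level here is a single point on those geometries. Three questions stay open. How high is the barrier at the level of the geometry? What do B3LYP/def2-SVP and M06-2X/def2-TZVP give? How far does each differ from the level of the geometry?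

What follows is electronic energy at B3LYP-D3(BJ)/def2-SVP in the gas phase wherever nothing else is named, with each barrier counted from the minimum at the reactant end of the path. For this step the calculation finds a barrier of 24.0 kcal/mol in electronic energy above the minimum at the reactant end of the path at B3LYP-D3(BJ)/def2-SVP in the gas phase. Is that figure tied to one level? The next single point comes to a barrier of 22.6 kcal/mol in electronic energy above the minimum at the reactant end of the path at B3LYP/def2-SVP//B3LYP-D3(BJ)/def2-SVP in the gas phase. And the remaining level? Its single point yields a barrier of 21.7 kcal/mol in electronic energy above the minimum at the reactant end of the path at M06-2X/def2-TZVP//B3LYP-D3(BJ)/def2-SVP in the gas phase.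

How do the two ends of the path compare? The optimised minima give a -19.9 kcal/mol reaction energy in electronic energy between the minima at the two ends of the path at B3LYP-D3(BJ)/def2-SVP in the gas phase. The next single point returns a -22.2 kcal/mol reaction energy in electronic energy between the minima at the two ends of the path at B3LYP/def2-SVP//B3LYP-D3(BJ)/def2-SVP in the gas phase. The remaining one returns a -21.0 kcal/mol reaction energy in electronic energy between the minima at the two ends of the path at M06-2X/def2-TZVP//B3LYP-D3(BJ)/def2-SVP in the gas phase.

A sceptic still needs each difference in the barrier, with its direction, against the level of the geometry. Start with the dispersion term: at B3LYP-D3(BJ)/def2-SVP, in electronic energy, the D3(BJ) dispersion term raises the barrier, counted from the minimum at the reactant end of the path, by 1.4 kcal/mol. The remaining comparison concerns the other single point: in electronic energy in the gas phase, the change from B3LYP-D3(BJ)/def2-SVP to M06-2X/def2-TZVP//B3LYP-D3(BJ)/def2-SVP lowers the barrier, counted from the minimum at the reactant end of the path, by 2.3 kcal/mol.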